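`CC[C:2](=O)[O:3]/[CH:5]=[N:6]/C(F)F`

Take the drawing as you find it, and begin with the groups around the reacting atoms. C2 is a carbonyl carbon that carries an ethyl group. Its single-bonded oxygen O3 leads on to C5, a carbon with one hydrogen. C5 is double-bonded to N6, and N6 carries a difluoromethyl group. Here is the step with its labels: `CC[C:2](=O)[O:3]/[CH:5]=[N:6]/C(F)F>>CC[C:2](=O)[N:6](C(F)F)[CH:5]=[O:3]`. As drawn, from left to right, this step is a Mumm rearrangement. Compare the two sides, and you can name the changes yourself. N6-C2 forms and O3-C2 breaks. C5-O3 rises to a double bond, and C5-N6 drops to a single bond. On the right, you see N6 bonded to C2, to C5 and to the difluoromethyl group.

What would you expect from these structures alone? The forecaster reasoned that the lone pair on N6 would add to the carbonyl carbon C2. The forecaster expected O3 to be expelled afterwards as the carbonyl at C2 re-formed. The forecaster expected N6-C2 to change before O3-C2. The forecaster pictured a path in two stages: bond making, then bond breaking. The forecaster judged that the transition state would sit midway between the two structures. The forecaster thought that the difluoromethyl group would dampen the nucleophilicity of N6 and would raise the barrier.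

Now let us walk along the path. The level is B3LYP-D3(BJ)/def2-SVP in the gas phase, the energies are given in electronic energy and a barrier is counted from the minimum at the reactant end of the path, unless something else is named. Bond orders are Wiberg bond orders in the IAO basis. Keep your eye on N6-C2 and O3-C2: at 25% of the stretch of the path in which the bonds change, the electronic energy at B3LYP-D3(BJ)/def2-SVP in the gas phase is 16.0 kcal/mol above the minimum at the reactant end of the path, with N6-C2 at 2.07 Å (bond order 0.22), O3-C2 at 1.71 Å (0.56).

Where does the transition state lie? The transition state is reached at 32% of the stretch of the path in which the bonds change. How high is it? The calculation gives a barrier that comes to 21.1 kcal/mol above the minimum at the reactant end of the path, in electronic energy at ωB97M-V/def2-TZVP//B3LYP-D3(BJ)/def2-SVP in the gas phase. The path's own figure is a barrier that comes to 18.5 kcal/mol above the minimum at the reactant end of the path, in electronic energy at B3LYP-D3(BJ)/def2-SVP in the gas phase. On the height of the barrier, the blind forecast of 30.0 kcal/mol for the barrier in electronic energy above the minimum at the reactant end of the path at B3LYP-D3(BJ)/def2-SVP in the gas phase turned out 11.5 kcal/mol too high. The blind forecast that the transition state would be central holds: at the transition state the two forming and breaking bonds stand, on average, at 48% of their change in bond order; under 40% counts as early and over 60% as late, so it is central; the per cent of the stretch measures something else, the place on the way.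

How do N6-C2 and O3-C2 move along the stretch? N6-C2 reaches half of its change at 38% of the stretch of the path in which the bonds change, and O3-C2 reaches half of its change at 29% of that stretch. As for the sequence, the blind forecast that N6-C2 would change before O3-C2 along the path has the numbers leaning against it: they put O3-C2 ahead, though not by enough on every measure for a firm call. Turning to the shape of the path, the forecast that the path would run in two stages does not hold: along the path the bonds change in one stage.

Stay with N6-C2 and O3-C2 once more: at 100% of the stretch of the path in which the bonds change, the electronic energy at B3LYP-D3(BJ)/def2-SVP in the gas phase is 8.3 kcal/mol below the minimum at the reactant end of the path, with N6-C2 at 1.46 Å (bond order 0.92), O3-C2 at 2.77 Å (0.01). The point at 100% of that stretch is not the path's end: its energy stands 8.3 kcal/mol above the minimum at the product end of the path. In the calculation the step shows a -16.6 kcal/mol reaction energy between the minima at the two ends of the path, in electronic energy at B3LYP-D3(BJ)/def2-SVP in the gas phase.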